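Two bonds have to be made in `C/[N+:5]([CH2-:2])=[CH:8]/[C:1](C)=O.CN(C)[CH:9]=[CH2:3]>>CN(C)[C@H:9]1[CH2:2][N:5](C)[C@H:8]([C:1](C)=O)[CH2:3]1`: C8-C3 and C2-C9. The drawing marks no bond as broken outright; check that against the atoms before trusting it. The step drawn here, read from left to right, is a 1,3-dipolar cycloaddition of an azomethine ylide to an alkene.

Take the ylide `[CH2-:2]/[N+:5](C)=[CH:8]\[C:1](C)=O` atom by atom. C2 is a methylene end bonded to N5 and is drawn with the negative formal charge. N5 carries a methyl group and the positive formal charge. C8 stands on the other side of N5, holds one hydrogen and is bonded to C1, the carbonyl carbon of a ketone. The alkene `[CH2:3]=[CH:9]N(C)C` has two carbons to offer: C3, a methylene end, and C9, which bears the dimethylamino group. C8 has to meet C3, and C2 has to meet C9. C3-C9 and N5-C8 drop to single bonds in the same step. The product is drawn with a ring of five atoms, one of them nitrogen. The structure that the calculation takes as the transition state is endo, with the ketone's carbonyl group s-cis to the reacting N5-C8 double bond.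

A drawing carries no energies and no distances; those come from the calculation alone. The terms come first. Unless something else is named, barriers are counted from the complex of the two partners and given in electronic energy, in the gas phase, at B3LYP-D3(BJ)/def2-SVP. The charges are IAO charges and the bond orders are of Wiberg's kind, in the IAO basis.

How far apart do C8 and C3 stand, and C2 and C9, close to the reactant end? 3% of the way along the stretch of the path in which the bonds change, the electronic energy at B3LYP-D3(BJ)/def2-SVP in the gas phase lies 7.9 kcal/mol above the complex of the two partners; C8-C3 measures 2.84 Å (bond order 0.04), C2-C9 measures 2.71 Å (0.06).

C8 and C3 remain the atoms to watch, with C2 and C9. Where, then, does the transition state lie on this stretch? The transition state is reached at 45% of the stretch of the path in which the bonds change. How high does that put it? The calculation gives a barrier of 17.1 kcal/mol in electronic energy above the complex of the two partners at B3LYP-D3(BJ)/def2-SVP in the gas phase, set beside a barrier of 18.3 kcal/mol in electronic energy above the complex of the two partners at ωB97M-V/def2-TZVP//B3LYP-D3(BJ)/def2-SVP in the gas phase. And is a figure for the place on the path the same thing as a figure for the progress of the bonds? Judged by how far the bond changes have come at the transition state, 35% on average (under 40% early, over 60% late), the transition state is early; the per cent of the stretch says where it lies on the way, which is another measure. Along the path the bonds change in one stage.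

Back to the four atoms C8, C3, C2 and C9: what separates them past the saddle point? 73% of the way along the stretch of the path in which the bonds change, the electronic energy at B3LYP-D3(BJ)/def2-SVP in the gas phase lies 3.3 kcal/mol above the complex of the two partners; C8-C3 measures 2.13 Å (bond order 0.63), C2-C9 measures 1.79 Å (0.82). The path goes on beyond the point at 73% of that stretch: the energy there is still 32.6 kcal/mol above the minimum at the product end of the path. The step as a whole comes with a reaction energy that comes to -29.3 kcal/mol in electronic energy between the minima at the two ends of the path at B3LYP-D3(BJ)/def2-SVP in the gas phase. B3LYP-D3(BJ)/def2-SVP puts this step's reaction energy too high: on the same geometries ωB97M-V/def2-TZVP gives -39.0 kcal/mol.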